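Look at the groups on the reacting atoms: a boron carrying three hydrogens sits next to a nitrogen carrying three hydrogens, and a carbonyl carbon carries a methyl group and a methylene group: `[BH3-:5][NH3+:3].C[C:9](CC1CC1)=[O:6]>>[BH2:5][NH2:3].C[C@@H:9](CC1CC1)[OH:6]`. The step drawn here, read from left to right, is a transfer of two hydrogens from an amine borane to a carbonyl group. What do you find on the left? The amine borane is one molecule in which B5 and N3 are joined directly, with a formal negative charge on B5 and a formal positive charge on N3. Of the three hydrogens on N3, the one that moves is called H3; of the three on B5, the one that moves is called H5. The other partner is a ketone, with C9 as its carbonyl carbon and O6 as its oxygen, and O6 bears nothing beyond its double bond to C9. The methylene group on the ketone carries a cyclopropyl ring of three carbons, and that ring is drawn unchanged on both sides of the arrow. Which atom takes which hydrogen? H3 goes from N3 to O6, and H5 goes from B5 to C9. Two bonds break, H3-N3 and B5-H5; two bonds form, H3-O6 and H5-C9; and C9-O6 drops to a single bond. And B5-N3? You see it drawn as a single bond on both sides of the arrow. What is new on the right? The ketone has become an alcohol, with the former H5 now on C9, which is drawn with a defined configuration, and the former H3 now on O6. B5 and N3 each bear two hydrogens, and their formal charges are gone. Counted from the complex of the two partners: electronic energies, gas phase, geometries from B3LYP-D3(BJ)/def2-SVP throughout. The two molecules first bind to a complex that lies 13.3 kcal/mol below them at B3LYP-D3(BJ)/def2-SVP; from the separated molecules the saddle point stands at 0.9 kcal/mol: the barriers here count from the complex, where the climb starts. Keep basis-set superposition in mind: with a double-zeta basis, partners that sit close use each other's basis functions, so the complex and the saddle point both come out a few kcal/mol too low relative to the separated molecules. At B3LYP-D3(BJ)/def2-SVP this step's barrier is 14.2 kcal/mol, at ωB97M-V/def2-TZVP 16.8 kcal/mol: a move by +2.6 kcal/mol. Its class, 155 steps computed alike, has a median of +3.4 kcal/mol for that change, with eight of ten from +2.4 kcal/mol to +4.3 kcal/mol: this step lies inside that span. In eight of ten or more of these steps the class's median, added to the barrier at B3LYP-D3(BJ)/def2-SVP, gave the barrier at ωB97M-V/def2-TZVP to within 1.0 kcal/mol: on a next step of the class computed alike allow for that much. This step's own sum, 17.6 kcal/mol, misses its barrier at ωB97M-V/def2-TZVP by 0.8 kcal/mol: within the allowance; taken as it is, the barrier at B3LYP-D3(BJ)/def2-SVP misses that at ωB97M-V/def2-TZVP by 2.6 kcal/mol; this step is one of the 155 steps counted.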